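`C/[CH:6]=[CH:9]\CO.Clc1ccc([C:7](=[O:3])[O:4][OH:5])cc1>>C[C@H:6]1[C@@H:9](CO)[O:5]1.Clc1ccc([C:7]([OH:3])=[O:4])cc1`

`C/[CH:6]=[CH:9]\CO.Fc1c(F)c(F)c([C:7](=[O:3])[O:4][OH:5])c(F)c1F>>C[C@@H:6]1[C@H:9](CO)[O:5]1.Fc1c(F)c(F)c([C:7]([OH:3])=[O:4])c(F)c1F`

As drawn, from left to right, either reaction is an epoxidation of an alkene by a peracid (the Prilezhaev reaction).

The aryl ring on C7 is the single change: the 4-chlorophenyl member carries a 4-chlorophenyl group there, and the pentafluorophenyl member carries a pentafluorophenyl group. In the 4-chlorophenyl group, one chlorine stands on the ring carbon opposite C7 and four ring carbons bear hydrogen; in the pentafluorophenyl group, all five open ring positions bear fluorine. Each member starts from the same alkene, a cis allylic alcohol: C6 carries a methyl group, C9 carries a hydroxymethyl group, and C6-C9 is the double bond. The oxidant in each member is a peracid: C7 bears the doubly bonded O3 and the singly bonded O4, O4 is joined to O5, and O5 carries H5.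

In both members three bonds form, C6-O5, C9-O5 and H5-O3, and two break, O5-H5 and O5-O4. C6-C9 drops to a single bond, C7-O3 drops to a single bond, and O4-C7 rises to a double bond. The aryl ring is bonded directly to C7, which keeps its three neighbours. The ring carbon joined to C7 is two bonds from O3 and from O4, and three from O5.

One product is an epoxide, a three-membered ring. C6, C9 and O5 make up that ring, with the methyl group on C6 and the hydroxymethyl group on C9. The two members' epoxides are drawn as mirror images, but each member gives both enantiomers. The other product is a carboxylic acid with the former H5 on O3: the acid from the 4-chlorophenyl member carries the 4-chlorophenyl group on C7, and the acid from the pentafluorophenyl member carries the pentafluorophenyl group there.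

Which barrier is the lower is said only for gaps over 1.0 kcal/mol; the two barriers have the same kind of zero: the separated molecules; electronic energy and the level B3LYP-D3(BJ)/def2-SVP apply to every barrier here; one set of geometries, from the gas phase, serves both media.

For the 4-chlorophenyl member the barrier in the gas phase is 5.2 kcal/mol, for the pentafluorophenyl member it is 3.4 kcal/mol; the pentafluorophenyl member's is the lower by 1.8 kcal/mol.

The barriers in a conductor-like polarizable continuum model of acetonitrile are 5.1 kcal/mol for the 4-chlorophenyl member and 3.4 kcal/mol for the pentafluorophenyl member: the pentafluorophenyl member has the lower barrier, by 1.7 kcal/mol.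

The 4-chlorophenyl member's barrier moves by -0.1 kcal/mol from the gas phase to the conductor-like model of acetonitrile, the pentafluorophenyl member's by 0.0 kcal/mol; with its sign, as the pentafluorophenyl member's barrier less the 4-chlorophenyl member's, the gap reads -1.8 kcal/mol and then -1.7 kcal/mol: a move of 0.1 kcal/mol.

Taking the counted pairs of the class together, 539 pairs of 397 reactions, the same change of medium moves a barrier by 1.7 kcal/mol in the median and a pair's gap by 0.5 kcal/mol, sizes without sign; eight of ten gaps move by 1.3 kcal/mol or less; the order that is called in the gas phase, in 380 pairs, stands in the conductor-like model of acetonitrile in 320, is turned round in 3 and is too close to call in 57; the count takes in this pair too.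

For a further pair of this class, the gap in the gas phase stands for the gap in the conductor-like model of acetonitrile, give or take 1.3 kcal/mol in eight cases of ten; a barrier by itself moves by 1.7 kcal/mol in the median, at least twice as far as a gap (0.5 kcal/mol); the 1.3 kcal/mol comes from the spread of the gaps' moves and says nothing of the error of the continuum model.

Worked on this pair: a move of 0.1 kcal/mol, within the allowance of 1.3 kcal/mol; and the order stands: the lower barrier is the pentafluorophenyl member's in the gas phase and in the conductor-like model of acetonitrile.

How often such an estimate holds was counted on some computed cases of the class; for further cases it may hold less often.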